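Start with what hangs on the reacting atoms. In `C/[N+:4]([O-:6])=[CH:7]/C#N` the carbon C7 carries one hydrogen and a cyano group, the nitrogen N4 carries a methyl group and a formal positive charge, and the oxygen O6 carries the formal negative charge. In `C[C:9]#[C:8]Br` the two alkyne carbons are capped differently: C8 bears the bromine, C9 bears a methyl group. The product `C[N:4]1[O:6][C:8](Br)=[C:9](C)[C@@H:7]1C#N` tells which end meets which. C7-C9 forms and O6-C8 forms, so the bromine ends up on the ring carbon next to oxygen and the methyl group on the ring carbon next to the cyano-bearing centre. Along the way C7-N4 drops to a single bond, and C9-C8 is left as the one double bond of the new heterocycle.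

At the saddle point the reacting atoms form a ring of five atoms: C7, N4, O6, C8 and C9. That saddle point and the minima on both sides were optimised at B3LYP-D3(BJ)/def2-SVP in the gas phase; each other level is a single point on those same geometries.

For someone who wants to quote a barrier for this step, the practical questions are these. How high is the climb from the two separate reagents? By how much does the number differ once another level is applied to the same structures? One convention is needed for reading the energies: unless something else is named, an energy here is an electronic energy at B3LYP-D3(BJ)/def2-SVP in the gas phase, and a barrier is counted from the separated molecules.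

The shifts come ahead of the barriers, beginning with the change of basis set under the same functional: in electronic energy in the gas phase, the change from B3LYP-D3(BJ)/def2-SVP to B3LYP-D3(BJ)/6-31G(d)//B3LYP-D3(BJ)/def2-SVP lowers the barrier, counted from the separated molecules, by 1.4 kcal/mol. Next the functional is exchanged while the basis set of the geometry is kept: in electronic energy in the gas phase, the change from B3LYP-D3(BJ)/def2-SVP to ωB97X-D/def2-SVP//B3LYP-D3(BJ)/def2-SVP raises the barrier, counted from the separated molecules, by 3.4 kcal/mol. Then that second functional is paired with the triple-zeta basis set: in electronic energy in the gas phase, the change from B3LYP-D3(BJ)/def2-SVP to ωB97X-D/def2-TZVP//B3LYP-D3(BJ)/def2-SVP raises the barrier, counted from the separated molecules, by 7.0 kcal/mol.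

Now the barriers themselves, in that order of levels: on the geometries optimised at B3LYP-D3(BJ)/def2-SVP, the saddle point's and those of the minima on both sides, the barrier in electronic energy above the separated molecules in the gas phase comes to 12.2 kcal/mol at B3LYP-D3(BJ)/def2-SVP, 10.9 kcal/mol at B3LYP-D3(BJ)/6-31G(d), 15.7 kcal/mol at ωB97X-D/def2-SVP and 19.3 kcal/mol at ωB97X-D/def2-TZVP.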